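Right, I start at the reactant end of the path and read what is drawn. The step is `O=[N+]([O-])c1cccc(/[N:9]=[CH:2]/[C:3](C(F)(F)F)=[N+:6]=[N-:7])c1>>O=[N+]([O-])c1cccc(-[n:9]2[n:7][n:6][c:3](C(F)(F)F)[cH:2]2)c1`. As drawn, from left to right, this step is a ring closure of an alpha-diazoimine to a 1,2,3-triazole.

I take the reactant atom by atom. N9 carries the phenyl ring with its nitro group. N9 is double-bonded to C2, and C2 carries one hydrogen. C2 is joined to C3. C3 holds the trifluoromethyl group and the diazo unit. N6 is bonded to C3, and N7 is the terminal atom. N6 has the formal plus charge and N7 the formal minus charge. Along the chain, three atoms lie between N9 and N7: C2, C3 and N6.

Now the product. It has a ring of five atoms. Walking round that ring, I meet N9, N7, N6, C3 and C2. The new bond as drawn is N9-N7. In the reactant, N9 has two neighbours, the ring carbon and C2. In the product it has three, with N7 added. N7 has one neighbour in the reactant, N6, and two in the product. The trifluoromethyl group stays on C3, the hydrogen stays on C2, and the phenyl ring stays on N9.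

What the drawing leaves open is the energy along N9-N7. I fix my terms. What follows is electronic energy at B3LYP-D3(BJ)/def2-SVP in the gas phase, with each barrier counted from the minimum at the reactant end of the path, wherever nothing else is named. Bond orders are Wiberg bond orders in the IAO basis and charges are IAO charges.

I look at N9 and N7. The point at 1% of the stretch of the path in which the bonds change has an electronic energy at B3LYP-D3(BJ)/def2-SVP in the gas phase of 4.9 kcal/mol above the minimum at the reactant end of the path, with 2.65 Å for N9-N7 (bond order 0.12).

Where does the transition state lie? The transition state comes at 30% of the stretch of the path in which the bonds change. The path runs in one stage.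

How high is the barrier? The climb comes out as a 6.3 kcal/mol barrier in electronic energy above the minimum at the reactant end of the path at B3LYP-D3(BJ)/def2-SVP in the gas phase. Beside it stands an 8.9 kcal/mol barrier in electronic energy above the minimum at the reactant end of the path at ωB97M-V/def2-TZVP//B3LYP-D3(BJ)/def2-SVP in the gas phase.

How far has the forming bond changed at the transition state? At the transition state the forming bond stands at 20% of its change in bond order; under 40% counts as early and over 60% as late, so it is early; the per cent of the stretch measures something else, the place on the way.

Where on the stretch does N9-N7 reach the midpoint of its change? N9-N7 is half changed at 64% of the stretch of the path in which the bonds change.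

I return to N9 and N7 once more. The point at 97% of the stretch of the path in which the bonds change has an electronic energy at B3LYP-D3(BJ)/def2-SVP in the gas phase of 10.2 kcal/mol below the minimum at the reactant end of the path, with 1.46 Å for N9-N7 (bond order 1.11).

At 97% of that stretch the path is not yet at its end: the energy there lies 8.0 kcal/mol above the minimum at the product end of the path. The calculation gives a reaction energy of -18.2 kcal/mol in electronic energy between the minima at the two ends of the path at B3LYP-D3(BJ)/def2-SVP in the gas phase.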